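`[CH2:3]=[CH2:6].C[C:2](=[O:10])[O:8][OH:5]>>[CH2:3]1[CH2:6][O:5]1.C[C:2]([OH:10])=[O:8]`

`COC[CH:6]=[CH2:3].C[C:2](=[O:10])[O:8][OH:5]>>COC[C@H:6]1[CH2:3][O:5]1.C[C:2]([OH:10])=[O:8]`

The pair shown is made of two reactions of a single class: from left to right as drawn, an epoxidation of an alkene by a peracid (the Prilezhaev reaction) each time.

Same in both reactions: the peracid on the left-hand side, with a carbonyl group and a peroxide chain ending in a hydroxyl group, and acetic acid on the right-hand side. The hydrogen member has ethene on the left and the unsubstituted epoxide, a three-membered ring of two carbons and one oxygen, on the right. The methoxymethyl member has an alkene bearing a methoxymethyl group on the left and the epoxide bearing that group on the right.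

The bond changes are identical for the two members. New on the right-hand side: C3-O5 and C6-O5, which close the ring on O5, and H5-O10 in the acid. Gone from the left-hand side: O5-H5 and O5-O8. C3-C6 drops to a single bond. O8-C2 rises to a double bond, and C2-O10 drops to a single bond, so O10 is the hydroxyl oxygen of the acid.

The one changed group sits on C6, an atom whose bonds change. The hydrogen member has a hydrogen there, the methoxymethyl member a methoxymethyl group, joined through its methylene carbon. That carbon stands next to the alkene carbon on the left and next to the ring carbon on the right; the ether oxygen and methyl group lie further off.

Lower means more negative or less positive, and a lower member is named only where the two differ by more than 1.0 kcal/mol; only the medium changes; the reaction energies stay electronic and at B3LYP-D3(BJ)/def2-SVP; in the solvent model no structure is relaxed again: reactants and products stand as optimised in the gas phase; both reaction energies are defined alike: the difference between the separate, relaxed molecules of the two sides, with the left-hand side subtracted.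

For the reaction energy in the gas phase the calculation returns -46.1 kcal/mol for the hydrogen member and -48.6 kcal/mol for the methoxymethyl member; the methoxymethyl member's reaction energy is the lower of the two, by 2.5 kcal/mol.

In a conductor-like polarizable continuum model of acetonitrile the hydrogen member shows a reaction energy of -48.7 kcal/mol, the methoxymethyl member one of -50.4 kcal/mol; the difference comes to 1.7 kcal/mol, and the lower value belongs to the methoxymethyl member.

On paper, the methoxymethyl member's reaction forwards and the hydrogen member's backwards add up to an exchange, whose energy is the methoxymethyl member's reaction energy less the hydrogen member's.

The step from the gas phase to the conductor-like model of acetonitrile changes the reaction energy of the hydrogen member by -2.6 kcal/mol and that of the methoxymethyl member by -1.8 kcal/mol; with its sign, the difference is -2.5 kcal/mol before and -1.7 kcal/mol after the change, 0.8 kcal/mol apart.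

Within the class (570 counted pairs from 412 reactions), this change of medium shifts a reaction energy by 2.7 kcal/mol and the difference within a pair by 0.3 kcal/mol, median sizes; in eight pairs out of ten the difference changes by at most 0.8 kcal/mol; for the 314 pairs that can be ranked in the gas phase, the ranking in the conductor-like model of acetonitrile is the same in 288, reversed in none and too close to call in 26; this pair is part of that count.

If the pair is a new one of this class, take the difference as it stands in the gas phase and use that value in the conductor-like model of acetonitrile: eight pairs out of ten stay within 0.8 kcal/mol; in 288 of the 314 ranked pairs the lower member stays the same; single reaction energies are shifted at least twice as much, 2.7 kcal/mol against 0.3 kcal/mol in the median; the 0.8 kcal/mol reflects how the differences scatter, not how accurate the continuum model is.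

In this pair the difference changes by 0.8 kcal/mol, within the rule's 0.8 kcal/mol; the methoxymethyl member stays the lower member, in the gas phase and in the conductor-like model of acetonitrile.

How often such an estimate holds was counted on some computed cases of the class; for further cases it may hold less often.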